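Question: how high is the barrier for splitting `C[CH:9]1[O:3]N[C:7](=O)[CH:4]1C` into `C/C=C/C` and `O=C1NO1`, and how does that number move when the level of theory is changed on the same geometries?

Answer. Start with the bonds. C4-C7 breaks and C9-O3 breaks, while C7-O3 forms. In the labelled reactant `C[CH:9]1[O:3]N[C:7](=O)[CH:4]1C` the ring holds five atoms: C9, O3, the nitrogen, the carbonyl carbon C7 and C4. C9 and C4 each carry a methyl group and are joined to each other. Once C9 has let go of O3 and C4 has let go of C7, these two carbons leave as the alkene `C/[CH:9]=[CH:4]/C`, in which C9-C4 rises to a double bond. What remains is O3, the nitrogen and C7; the new link between C7 and O3 closes them into the three-membered ring of `O=[C:7]1N[O:3]1`. The whole step is `C[CH:9]1[O:3]N[C:7](=O)[CH:4]1C>>C/[CH:9]=[CH:4]/C.O=[C:7]1N[O:3]1`. At the saddle point the reacting atoms C9, O3, C7 and C4 form a ring of four atoms.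

Two single bonds are given up, and a small ring is built. What does this cost, and where does the product pair lie against the reactant? A convention is needed for the energies: what follows is electronic energy at B3LYP-D3(BJ)/def2-SVP in the gas phase wherever nothing else is named, with each barrier counted from the minimum at the reactant end of the path. The saddle point and the minima on both sides were optimised at that level, and every other level is a single point on those geometries. For the climb the calculation gives a barrier of 82.8 kcal/mol in electronic energy above the minimum at the reactant end of the path at B3LYP-D3(BJ)/def2-SVP in the gas phase. For the two ends of the path it gives a reaction energy of 48.1 kcal/mol in electronic energy between the minima at the two ends of the path at B3LYP-D3(BJ)/def2-SVP in the gas phase.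

How much do these values move from one level to another? Take the same functional with the dispersion term left out. The calculation then gives a barrier of 82.8 kcal/mol in electronic energy above the minimum at the reactant end of the path at B3LYP/def2-SVP//B3LYP-D3(BJ)/def2-SVP in the gas phase, and going from B3LYP-D3(BJ)/def2-SVP to B3LYP/def2-SVP//B3LYP-D3(BJ)/def2-SVP, in electronic energy in the gas phase, moves the barrier, counted from the minimum at the reactant end of the path, by 0.1 kcal/mol, which counts as about the same. Its value for the ends of the path is a reaction energy of 46.4 kcal/mol in electronic energy between the minima at the two ends of the path at B3LYP/def2-SVP//B3LYP-D3(BJ)/def2-SVP in the gas phase.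

Next come the two levels with the other basis set. One of them yields a barrier of 84.8 kcal/mol in electronic energy above the minimum at the reactant end of the path at M06-2X/def2-TZVP//B3LYP-D3(BJ)/def2-SVP in the gas phase. Against the geometry's own level, going from B3LYP-D3(BJ)/def2-SVP to M06-2X/def2-TZVP//B3LYP-D3(BJ)/def2-SVP, in electronic energy in the gas phase, raises the barrier, counted from the minimum at the reactant end of the path, by 2.0 kcal/mol. With it the calculation finds a reaction energy of 46.3 kcal/mol in electronic energy between the minima at the two ends of the path at M06-2X/def2-TZVP//B3LYP-D3(BJ)/def2-SVP in the gas phase.

The remaining functional yields a barrier of 84.1 kcal/mol in electronic energy above the minimum at the reactant end of the path at ωB97M-V/def2-TZVP//B3LYP-D3(BJ)/def2-SVP in the gas phase. It comes with a reaction energy of 46.6 kcal/mol in electronic energy between the minima at the two ends of the path at ωB97M-V/def2-TZVP//B3LYP-D3(BJ)/def2-SVP in the gas phase. As for the shift, going from B3LYP-D3(BJ)/def2-SVP to ωB97M-V/def2-TZVP//B3LYP-D3(BJ)/def2-SVP, in electronic energy in the gas phase, raises the barrier, counted from the minimum at the reactant end of the path, by 1.3 kcal/mol.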